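In `FC(F)(F)[C:1]1=[CH:2][C@H:9]([SiH3:4])[CH:3]=[CH:8]1>>FC(F)(F)[C:1]1=[CH:8][C@@H:3]([SiH3:4])[CH:9]=[CH:2]1`, the bond Si4-C9 has to break and the bond Si4-C3 has to form. The ring of the drawn molecule has five atoms. C3 is joined directly to C9, and the trifluoromethyl group stands on C1. Moving the silyl group is only part of the account, so what else must change? C9-C2 rises to a double bond and C8-C1 rises to a double bond, while C3-C8 drops to a single bond and C1-C2 drops to a single bond. The plain structures `FC(F)(F)C1=C[C@H]([SiH3])C=C1` and `FC(F)(F)C1=C[C@@H]([SiH3])C=C1` have the same atoms joined in the same order and differ in the stereo mark at the carbon that bears silicon. The step drawn here, read from left to right, is a [1,5]-sigmatropic shift of a silyl group around a cyclopentadiene ring.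

A drawing gives no height, so a careful reader asks what any energy here stands on. The saddle point and the minima on both sides were optimised at B3LYP-D3(BJ)/def2-SVP in the gas phase, and every other level here is a single point on those structures. Two questions are open. How high is the saddle point at each level? And how far apart do the levels put the two sides?

Unless something else is named, an energy here is an electronic energy at B3LYP-D3(BJ)/def2-SVP in the gas phase, and a barrier is counted from the reactant at its lowest located minimum. For the saddle point, the calculation finds a barrier in electronic energy above the reactant at its lowest located minimum at B3LYP-D3(BJ)/def2-SVP in the gas phase that comes to 13.8 kcal/mol. Each other level now has to be checked in turn, with the structures left untouched. The next single point brings a barrier in electronic energy above the reactant at its lowest located minimum at B3LYP/6-31G(d)//B3LYP-D3(BJ)/def2-SVP in the gas phase that comes to 14.4 kcal/mol. Another, on a different basis set, brings a barrier in electronic energy above the reactant at its lowest located minimum at B3LYP-D3(BJ)/def2-TZVP//B3LYP-D3(BJ)/def2-SVP in the gas phase that comes to 13.9 kcal/mol. A third single point, under another functional and that same basis set, yields a barrier in electronic energy above the reactant at its lowest located minimum at M06-2X/def2-TZVP//B3LYP-D3(BJ)/def2-SVP in the gas phase that comes to 11.2 kcal/mol.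

What about the two sides of the step? The relaxed structures have a 0.0 kcal/mol reaction energy in electronic energy between the separate, relaxed molecules of the two sides at B3LYP-D3(BJ)/def2-SVP in the gas phase. The first single point brings a 0.0 kcal/mol reaction energy in electronic energy between the separate, relaxed molecules of the two sides at B3LYP/6-31G(d)//B3LYP-D3(BJ)/def2-SVP in the gas phase. The second brings a 0.0 kcal/mol reaction energy in electronic energy between the separate, relaxed molecules of the two sides at B3LYP-D3(BJ)/def2-TZVP//B3LYP-D3(BJ)/def2-SVP in the gas phase. The third yields a 0.0 kcal/mol reaction energy in electronic energy between the separate, relaxed molecules of the two sides at M06-2X/def2-TZVP//B3LYP-D3(BJ)/def2-SVP in the gas phase.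

One thing remains to be known: what each change of level does to the barrier, direction and size, with the levels taken in the same order. For the first single point, in electronic energy in the gas phase, the change from B3LYP-D3(BJ)/def2-SVP to B3LYP/6-31G(d)//B3LYP-D3(BJ)/def2-SVP moves the barrier, counted from the reactant at its lowest located minimum, by 0.6 kcal/mol, which counts as about the same. For the second, in electronic energy in the gas phase, the change from B3LYP-D3(BJ)/def2-SVP to B3LYP-D3(BJ)/def2-TZVP//B3LYP-D3(BJ)/def2-SVP moves the barrier, counted from the reactant at its lowest located minimum, by 0.1 kcal/mol, which counts as about the same. For the third, in electronic energy in the gas phase, the change from B3LYP-D3(BJ)/def2-SVP to M06-2X/def2-TZVP//B3LYP-D3(BJ)/def2-SVP lowers the barrier, counted from the reactant at its lowest located minimum, by 2.6 kcal/mol.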